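Notes to self on this one: `c1ccc([N-:6][N+:7]#[CH:4])cc1.C[N:9]=[C:5]=O>>C[n:9]1[cH:4][n:7][n:6](-c2ccccc2)[c:5]1=O`.

Two bonds to make: C4-N9 and N6-C5. Nothing is drawn as broken outright. On the left partner, C4 carries one hydrogen and is triply bonded to N7, which holds the formal positive charge. N6 holds the formal negative charge and the phenyl group. So C4, N7 and N6 make a three-atom chain, and each end of it needs a new partner atom. The right partner offers N9, with its methyl group, and C5, with its oxygen. C4 goes to N9 and N6 goes to C5. N9-C5 drops to a single bond. C4-N7 is drawn triple on the left and stands inside the ring on the right. The product has a five-membered ring of N9, C4, N7, N6 and C5, with no formal charges left.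

The step drawn here, read from left to right, is a 1,3-dipolar cycloaddition of a nitrile imine to an isocyanate.

Open points to settle. How high is the saddle point of this step? From which starting point is that height counted, given two partners that can stand apart or sit in a complex? And how does the number move with the level of theory?

Fix the convention before any number goes down. Energies are given in electronic energy at ωB97M-V/def2-TZVP//B3LYP-D3(BJ)/def2-SVP in the gas phase and a barrier is counted from the separated molecules, unless something else is named.

For the saddle point, the calculation has a 13.8 kcal/mol barrier in electronic energy above the separated molecules at ωB97M-V/def2-TZVP//B3LYP-D3(BJ)/def2-SVP in the gas phase.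

Now keep the saddle point and change the zero. The two partners also form a complex, and that minimum is a starting point of its own. The same saddle point then shows an 18.8 kcal/mol barrier in electronic energy above the complex of the two partners at ωB97M-V/def2-TZVP//B3LYP-D3(BJ)/def2-SVP in the gas phase.

The gap between the two zeros also exists at the level of the geometries: counted from the complex of the two partners the barrier in electronic energy at B3LYP-D3(BJ)/def2-SVP in the gas phase is 6.7 kcal/mol higher than counted from the separated molecules. The depth of the complex is no sharp number here: in a double-zeta basis close partners borrow each other's basis functions, and that lowers both the complex and the transition state by a few kcal/mol against the separated molecules.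

On to the level of theory. The geometries stay put, and only the energy evaluation changes. Side by side, with the saddle point and the minima on both sides kept as optimised at B3LYP-D3(BJ)/def2-SVP, the barrier in electronic energy above the separated molecules in the gas phase comes to 11.0 kcal/mol at B3LYP-D3(BJ)/def2-SVP, 15.0 kcal/mol at M06-2X/6-311+G(d,p), 17.5 kcal/mol at M06-2X/def2-TZVP, 16.7 kcal/mol at ωB97X-D/def2-TZVP and 13.8 kcal/mol at ωB97M-V/def2-TZVP.

Three of these also come as a shift against the level of the geometries. To begin with, in electronic energy in the gas phase, the change from B3LYP-D3(BJ)/def2-SVP to M06-2X/6-311+G(d,p)//B3LYP-D3(BJ)/def2-SVP raises the barrier, counted from the separated molecules, by 4.0 kcal/mol. Next, in electronic energy in the gas phase, the change from B3LYP-D3(BJ)/def2-SVP to M06-2X/def2-TZVP//B3LYP-D3(BJ)/def2-SVP raises the barrier, counted from the separated molecules, by 6.5 kcal/mol. Then, in electronic energy in the gas phase, the change from B3LYP-D3(BJ)/def2-SVP to ωB97X-D/def2-TZVP//B3LYP-D3(BJ)/def2-SVP raises the barrier, counted from the separated molecules, by 5.7 kcal/mol.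

That leaves where the step leads.

The step has a reaction energy of -76.2 kcal/mol in electronic energy between the minima at the two ends of the path at ωB97M-V/def2-TZVP//B3LYP-D3(BJ)/def2-SVP in the gas phase.

The same path has a reaction energy of -70.5 kcal/mol in electronic energy between the minima at the two ends of the path at B3LYP-D3(BJ)/def2-SVP in the gas phase.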